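What happens to these two molecules in `CC[N+:2](=[CH2:5])[O-:8].CCC(=O)/[CH:7]=[CH:1]\C>>CCC(=O)[C@H:7]1[O:8][N:2](CC)[CH2:5][C@H:1]1C`, and how hard is the step?

Start with what the drawing shows. C5 is a methylene end, joined by a double bond to N2. N2 carries an ethyl group and the oxygen O8; N2 bears the positive charge and O8 the negative one. In the other molecule, C1 and C7 are joined by a double bond. C1 carries a methyl group, and C7 carries a propanoyl group, so the ketone group stands right next to the double bond. Partner A is `[CH2:5]=[N+:2]([O-:8])CC`, which bears N2, C5 and O8, and partner B is `C/[CH:1]=[CH:7]\C(=O)CC`, which bears C1 and C7. As drawn, from left to right, this step is a 1,3-dipolar cycloaddition of a nitrone to an alkene.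

Now compare the two sides of the drawing. Two bonds form, C5-C1 and O8-C7. C1-C7 drops to a single bond. C5-N2 drops to a single bond as well. The drawn product holds a ring of five atoms.

What could one work out before any calculation? The forecaster reasoned that the ketone group would withdraw electron density from the alkene and leave C1 electron-deficient. The forecaster mistook C5 for the nucleophilic end of the dipole, which in a nitrone is the oxygen, and pictured C5 bonding to C1. It reasoned that C5-C1 should be the bond further along at the transition state, with the shorter distance of the two. O8-C7 was thought to trail it, since C7 should be the less electrophilic carbon. The forecaster judged that an alkene with both carbons substituted should react more slowly than a terminal one. It expected the cost of bringing two molecules together to weigh heavily in the barrier.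

Now to the transition state. The optimised saddle point has C5-C1 at 2.00 Å and O8-C7 at 2.25 Å at the transition state. The forecast of 2.15 Å for C5-C1 came out 0.15 Å too long, which counts as a hit. On the oxygen side, the forecast of 2.35 Å for O8-C7 came out 0.10 Å too long, which counts as a hit. For comparison, the path ends with a C5-C1 distance of 1.55 Å at the product end of the path and an O8-C7 distance of 1.43 Å.

Distances alone leave open how far each bond has come, so we need a second measure. Here bond orders are Wiberg bond orders in the IAO basis and charges are IAO charges, at B3LYP-D3(BJ)/def2-SVP. The bond order of C5-C1 at the transition state, 0.50, is larger than that of O8-C7, 0.27. C5-C1 stands at 51% of its change in bond order at the transition state, and O8-C7 stands at 28% of its change in bond order. Along the path O8-C7 lags behind C5-C1. Turning to the sequence of the two bonds, the blind forecast that C5-C1 would be further along than O8-C7 at the transition state holds: at the transition state, O8-C7 is less advanced than C5-C1. Along the path the bonds change in one stage.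

Where between reactant and product does this point lie? The saddle point is early. The two forming bonds have made 40% of their change in bond order on average at the transition state.

Which partner gives electrons on the way there? Partner A has given up 0.08 e of charge at the transition state, and partner B has taken up 0.08 e of charge at the transition state.

That leaves the energies. For the climb itself, unless the sentence names something else, read every energy as free energy (low modes after Grimme, 1 M) at ωB97M-V/def2-TZVP on geometries from B3LYP-D3(BJ)/def2-SVP in the gas phase and every barrier as measured from the separated molecules. The calculation finds a barrier that comes to 24.0 kcal/mol above the separated molecules, in free energy (low modes after Grimme, 1 M) at ωB97M-V/def2-TZVP//B3LYP-D3(BJ)/def2-SVP in the gas phase. The blind forecast of 21.5 kcal/mol for the barrier in free energy (low modes after Grimme, 1 M) above the separated molecules at ωB97M-V/def2-TZVP//B3LYP-D3(BJ)/def2-SVP in the gas phase came out 2.5 kcal/mol too low.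

What does it cost to bend each partner into shape? The 14.8 kcal/mol of electronic energy to distort partner A, the 12.2 kcal/mol of electronic energy to distort partner B and the electronic interaction energy of -22.8 kcal/mol between them add up to the barrier of 4.2 kcal/mol in electronic energy above the separated molecules at B3LYP-D3(BJ)/def2-SVP in the gas phase.

And where does the step end? It closes with a -18.5 kcal/mol reaction energy between the separate, relaxed molecules of the two sides, in free energy (low modes after Grimme, 1 M) at ωB97M-V/def2-TZVP//B3LYP-D3(BJ)/def2-SVP in the gas phase.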